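Student: What bonds have to be made and broken in `F[c:4]1cnc[c:9]([N:7]=[N+:8]=[N-:2])[n:1]1>>F[c:4]1cnc[c:9]2[n:7][n:8][n:2][n:1]21`?

Tutor: Let us read the drawing atom by atom. One bond has to be made, N1-N2, and as drawn none has to break. N1 is a ring nitrogen: it stands in the six-membered ring between C4, which carries the fluorine, and C9, which carries the azide group. The azide group is a chain of three nitrogens: N7 on C9, then N8 in the middle with a formal plus charge, then N2 at the free end with a formal minus charge. N2 is the atom that bonds to N1. Reactant and product hold the same atoms. C9 keeps N7 and N1 as neighbours on both sides of the arrow, N8 stays bonded to N2, and C4 keeps its fluorine. The product as drawn has a five-membered ring fused to a six-membered ring, and the formal charges of the azide group are gone from the drawing.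

The step drawn here, read from left to right, is an azide-tetrazole ring closure. As for the terms, the charges are IAO charges and the bond orders are of Wiberg's kind, in the IAO basis. In the same step C9-N7 gains double-bond character. The path runs in one stage. Now we can follow the path, with our eyes on N1 in the ring and N2 at the end of the azide group. For the energies, the level is B3LYP-D3(BJ)/def2-SVP in the gas phase, the energies are given in electronic energy and a barrier is counted from the minimum at the reactant end of the path, unless something else is named. Look at N1 and N2 at this place on the path: the point at 3% of the stretch of the path in which the bonds change has an electronic energy at B3LYP-D3(BJ)/def2-SVP in the gas phase of 16.6 kcal/mol above the minimum at the reactant end of the path, with 2.39 Å for N1-N2 (bond order 0.09).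

How high is the top of this path? The calculation finds a barrier that comes to 26.1 kcal/mol in electronic energy above the minimum at the reactant end of the path at B3LYP-D3(BJ)/def2-SVP in the gas phase, and beside it stands a barrier that comes to 24.8 kcal/mol in electronic energy above the minimum at the reactant end of the path at ωB97M-V/def2-TZVP//B3LYP-D3(BJ)/def2-SVP in the gas phase. Where does the transition state lie? 58% of the stretch of the path in which the bonds change lies before the transition state. Back to N1 and N2 at that place: the point at 58% of the stretch of the path in which the bonds change has an electronic energy at B3LYP-D3(BJ)/def2-SVP in the gas phase of 26.1 kcal/mol above the minimum at the reactant end of the path, with 1.85 Å for N1-N2 (bond order 0.54). The path goes on beyond the point at 58% of that stretch: the energy there is still 13.6 kcal/mol above the minimum at the product end of the path. The step carries a reaction energy of 12.5 kcal/mol in electronic energy between the minima at the two ends of the path at B3LYP-D3(BJ)/def2-SVP in the gas phase.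

How far has the bond change come at the transition state? Judged by how far the bond change has come at the transition state, 45% (under 40% early, over 60% late), the transition state is central; the per cent of the stretch says where it lies on the way, which is another measure. And where along the stretch does the new bond reach the middle of its change? N1-N2 has made half of its change by 62% of the stretch of the path in which the bonds change.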